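I start with the reaction as drawn: `C=C/[CH:4]=[N+:9](/C)[CH2-:8].CO[C:1]#[C:3]C>>C=C[C@@H:4]1[N:9](C)[CH2:8][C:1](OC)=[C:3]1C`. Now the groups, atom by atom. C4 carries one hydrogen and a vinyl group. N9 carries a methyl group and the positive charge, and it stands between C4 and C8. C8 is a methylene end and carries the negative charge. That is one partner, `C=C/C=[N+](\[CH2-])C`. The other partner is `C[C:3]#[C:1]OC`. C1 carries a methoxy group. C3 carries a methyl group. A triple bond joins C1 and C3, and neither of them holds a hydrogen.

As drawn, from left to right, this step is a 1,3-dipolar cycloaddition of an azomethine ylide to an alkyne.

Now I pair the ends. Two bonds form: C4-C3 and C8-C1. C4-C3 joins the carbon with the vinyl group to the carbon with the methyl group. C8-C1 joins the methylene end to the carbon with the methoxy group. The product is `C=C[C@H:4]1[C:3](C)=[C:1](OC)[CH2:8][N:9]1C`. I walk round its ring and count: C4, C3, C1, C8, N9, and back to C4. That makes five atoms. C1 and C3 are joined by a double bond there. C4-N9 is double in the reactant as drawn and single in the product. N9 has three single bonds in the product, to C4, to C8 and to its methyl group. The product has no formal charges.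

I take what is open in turn, going along the path. I fix my terms now. Read every energy as electronic energy at B3LYP-D3(BJ)/def2-SVP in the gas phase unless the sentence names something else, and every barrier as measured from the complex of the two partners. By bond order is meant the Wiberg bond order in the IAO basis, by charge the IAO charge.

I watch the carbon pairs C4-C3 and C8-C1. The point at 1% of the stretch of the path in which the bonds change has an electronic energy at B3LYP-D3(BJ)/def2-SVP in the gas phase of 3.0 kcal/mol above the complex of the two partners, with 3.04 Å for C4-C3 (bond order 0.04), 2.65 Å for C8-C1 (0.07).

Where does the transition state lie? The transition state is reached at 19% of the stretch of the path in which the bonds change. The calculation gives a 4.7 kcal/mol barrier above the complex of the two partners, in electronic energy at B3LYP-D3(BJ)/def2-SVP in the gas phase. Next to it I set a 6.3 kcal/mol barrier above the complex of the two partners, in electronic energy at ωB97M-V/def2-TZVP//B3LYP-D3(BJ)/def2-SVP in the gas phase.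

How far have the two forming bonds come at the transition state? The two forming bonds have made 16% of their change in bond order at the transition state, on average: by that measure (under 40% early, over 60% late) it is early; where it lies on the way, in per cent of the stretch, is another measure.

I move on along the path. My eye stays on C4-C3 and C8-C1. The point at 25% of the stretch of the path in which the bonds change has an electronic energy at B3LYP-D3(BJ)/def2-SVP in the gas phase of 4.3 kcal/mol above the complex of the two partners, with 2.85 Å for C4-C3 (bond order 0.15), 2.19 Å for C8-C1 (0.32).

From the point at 25% of that stretch the energy has 81.1 kcal/mol yet to fall to the minimum at the product end of the path. The step as a whole has a reaction energy between the minima at the two ends of the path, in electronic energy at B3LYP-D3(BJ)/def2-SVP in the gas phase that comes to -76.8 kcal/mol.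

Do the two new bonds change together or one after the other? Along the path C8-C1 changes before C4-C3. I place each bond on the stretch. C8-C1 has made half of its change by 34% of the stretch of the path in which the bonds change, and C4-C3 has made half of its change by 64% of that stretch. The path runs in one stage.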